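The drawn structures come first: `C(F)(c1cc(c(nc1)OCC1(CCCC1)[OH:7])-c1ccc(S(C)(=O)=O)cc1)(F)F.N(C)(c1cc[n+:4]([C:8](=O)C)cc1)C.C([O-:6])(C(C)C)=O>>C1CCC(COc2ncc(C(F)(F)F)cc2-c2ccc(cc2)S(=O)(C)=O)(C1)[O:7][C:8](C)=O.[OH:6]C(C(C)C)=O.c1[n:4]ccc(c1)N(C)C`

I read the left side. The substrate is a pyridine ring with a trifluoromethyl group and a methylsulfonylphenyl ring. Its ether arm ends on a five-membered carbocycle. The ring carbon at that end bears the hydroxyl group, so O7 is a tertiary alcohol oxygen, and H7 sits on O7. In the acetyl dimethylaminopyridinium, the acetyl carbon C8 is bonded to the ring nitrogen N4, and that ion has a formal positive charge. The isobutyrate has a formal negative charge on O6.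

Now the right side. O7 bears the acetyl group, the former H7 sits on O6, and N4 is a neutral ring nitrogen. So O7-C8 forms, H7-O6 forms, C8-N4 breaks and O7-H7 breaks.

As drawn, the step is an acyl transfer from an acyl pyridinium ion to an alcohol, with a carboxylate taking the proton.

I take the forecast next. The forecaster saw the structures, the bonds that change, the method and the questions, but no number. The forecaster reasoned that the reactant would be a tight ion pair. It reasoned that neutralising the pair would normally imply a small barrier. It expected two factors to raise that barrier. The dimethylamino group should make the acyl pyridinium less electrophilic and should let N4 hold the acyl group fairly well. The tertiary oxygen O7 should also hinder approach to C8.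

I move to the forecast's bonds. The forecaster reasoned that C8-N4 should be considerably stretched at the transition state because the neutral leaving group would depart as O7 added. The forecaster expected O7-H7 to be well elongated, since the carboxylate would have to relieve positive charge developing on O7. It argued that a carboxylate should be a weaker base than an alkoxide. It pictured the proton near the middle and slightly closer to O7.

I commit to the calculation now. A neural network potential named OrbMol v2 gave both energies and geometries. The potential aims to copy ωB97M-V/def2-TZVPD. Every electronic energy holds a correction from a small network taught on related steps at the potential's target DFT level. Numbers mean gas-phase electronic energy, counted from the reactant-side minimum; at the start of the path the molecules form one complex. I note an energy of reaction of -11.8 kcal/mol from the first minimum to the last, where the products lie together as one complex. The climb comes out as a barrier of 12.4 kcal/mol, and the blind guess of 12.0 kcal/mol for the barrier proved 0.4 kcal/mol too low. The start is one located arrangement of the partners, in one conformer, which need not be the lowest.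

Next, the geometry. GFN2-xTB supplied the Wiberg bond orders. For O7-C8 I put down an O7-C8 distance of 1.98 Å in the transition state and an O7-C8 distance of 1.36 Å at the path's product end. H7-O6 gives an H7-O6 length of 1.11 Å at the saddle and an H7-O6 distance of 0.98 Å in the path's last minimum. I add a bond order of 0.32 for O7-C8 at the saddle point and a bond order of 0.56 for H7-O6.

Now C8-N4. I record a bond order of 0.84 for C8-N4. I write down a C8-N4 distance of 1.44 Å at the reactant end of the path and a C8-N4 distance of 1.52 Å in the transition structure. The forecast of 1.85 Å for C8-N4 lay 0.33 Å too long.

One bond remains, O7-H7. I record a bond order of 0.26 for O7-H7. I write down an O7-H7 distance of 1.00 Å at the path's reactant end and an O7-H7 distance of 1.33 Å at the saddle. The forecast of 1.20 Å for O7-H7 proved 0.13 Å too short. Zero-point energy is not part of the electronic energies, and a hydrogen moves in this step. At the end of this path the pyridine has left the carbon; a shallow tetrahedral adduct on the way is not ruled out at the reference level.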